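`CCS[C@@H]1C[C@@H:7]2[CH:9]=[CH:4][C@@:2]1(C(=O)OC)[C:6](=O)[O:8]2`

C2-C6 and C7-O8 are the two bonds to break in `CCS[C@@H]1C[C@@H:7]2[CH:9]=[CH:4][C@@:2]1(C(=O)OC)[C:6](=O)[O:8]2>>CCS[C@@H]1C[CH:7]=[CH:9][CH:4]=[C:2]1C(=O)OC.O=[C:6]=[O:8]`.

The step drawn here, read from left to right, is a retro-Diels-Alder loss of carbon dioxide from the bicyclic adduct of a 2-pyrone and an alkene.

The reactant `CCS[C@@H]1C[C@@H:7]2[CH:9]=[CH:4][C@@:2]1(C(=O)OC)[C:6](=O)[O:8]2` has two bridgehead carbons, C2 and C7, joined by three bridges of two atoms each. One bridge is the double bond between C9 and C4, with C4 on C2 and C9 on C7. The second is the lactone unit, with its carbonyl carbon C6 on C2 and its ring oxygen O8 on C7. The third is a saturated pair of carbons: a methylene group on C7 and, on C2, a ring carbon that carries an ethylthio group. Bridgehead C2 has no hydrogen and bears a methyl ester group beside its three ring bonds. Bridgehead C7 bears one hydrogen. C2-C6 ties the quaternary carbon to the lactone carbonyl, and C7-O8 is the single bond from the other bridgehead to the lactone oxygen.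

No new link between separate atoms is made; the new bonding lies in double bonds. The lactone bridge comes away as carbon dioxide, `O=[C:6]=[O:8]`, where O8-C6 rises to a double bond. The remaining carbon skeleton, `CCS[C@@H]1C[CH:7]=[CH:9][CH:4]=[C:2]1C(=O)OC`, is a six-membered ring in which C2-C4 rises to a double bond, C9-C7 rises to a double bond, and C4-C9 drops to a single bond. C2 now carries the ester group on a doubly bonded carbon, and C7 keeps one hydrogen on a doubly bonded carbon.

Geometries from B3LYP-D3(BJ)/def2-SVP; on them electronic energies in the gas phase, barriers from the reactant at its lowest located minimum.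

Between B3LYP/def2-SVP and B3LYP-D3(BJ)/def2-SVP this step's barrier moves by -0.4 kcal/mol: from 28.7 kcal/mol to 28.3 kcal/mol.

In its class, 244 steps computed alike, the same change comes to -0.3 kcal/mol in the median and to between -0.7 kcal/mol and +0.2 kcal/mol in eight of ten: this step lies inside that span.

A small median move, -0.3 kcal/mol: the allowance is what to mind; the barrier at B3LYP-D3(BJ)/def2-SVP of a next step computed alike is estimated by its barrier at B3LYP/def2-SVP with the class's median added, give or take 0.5 kcal/mol: the sum lay that near in eight of ten or more of the steps counted.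

If nothing is added, this step's barrier at B3LYP/def2-SVP is 0.4 kcal/mol off the one at B3LYP-D3(BJ)/def2-SVP; the sum with the median, 28.4 kcal/mol, is 0.1 kcal/mol off, within the allowance.

The 244 steps counted include this step. This step's barrier is better taken from ωB97M-V/def2-TZVP, which on the same geometries gives 35.6 kcal/mol.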